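Of the two new bonds that close this ring, which one has come further when the system crosses the saddle point? Start with the reaction as drawn, with labels on the reacting atoms: `Cl[C:4]#[N+:5][O-:2].c1ccc(/[CH:3]=[N:7]/C2CC2)cc1>>Cl[C:4]1=[N:5][O:2][C@H:3](c2ccccc2)[N:7]1C1CC1`. As drawn, from left to right, this step is a 1,3-dipolar cycloaddition of a nitrile oxide to an imine. Partner A is `[O-:2][N+:5]#[C:4]Cl`, which bears O2, C4 and N5, and partner B is `[CH:3](=[N:7]\C1CC1)/c1ccccc1`, which bears C3 and N7.

Now read the drawing as you would on the board. Two bonds form: C4-N7 and O2-C3. The product carries a ring of five atoms, closed through O2, N5, C4, N7 and C3. What happens to the bonds already there? C4-N5, a triple bond in partner A, ends as a double bond in the product, and N7-C3 drops to a single bond. And what sits on the reacting atoms? C4 bears the chlorine, C3 bears the phenyl ring and one hydrogen, and N7 bears the cyclopropyl group. The drawing leaves several things open. Do the two new bonds grow at one pace? Which partner gives electrons? How high is the climb, and what does it cost to bend each partner into shape?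

Go to the saddle point, where the reacting atoms form a ring of five atoms. The optimised structure has lengths of 2.05 Å for C4-N7 and 2.63 Å for O2-C3 at the transition state. Compare C4-N7 at 1.38 Å at the product end of the path and O2-C3 at 1.43 Å.

How far has each bond come? Here, by bond order is meant the Wiberg bond order in the IAO basis, by charge the IAO charge, at B3LYP-D3(BJ)/def2-SVP. The bond order of C4-N7 at the transition state, 0.30, is larger than that of O2-C3, 0.11. C4-N7 stands at 27% of its change in bond order at the transition state, and O2-C3 stands at 11% of its change in bond order. There is the answer to our opening question: C4-N7 is further along than O2-C3 at the transition state.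

And the bonds already in place? The saddle point has C4-N5 with a bond order of 2.06 at the transition state, N7-C3 with a bond order of 1.67 and O2-N5 with a bond order of 1.36.

Where on the way from reactants to product are you, then? On average the two forming bonds stand at 19% of their change in bond order, and this is an early transition state.

Which way does charge move? Partner B has given up 0.13 e of charge at the transition state, and partner A has taken up 0.13 e of charge at the transition state.

Now the climb itself. Note the convention: unless something else is named, barriers are counted from the separated molecules and given in enthalpy, in the gas phase, at ωB97M-V/def2-TZVP//B3LYP-D3(BJ)/def2-SVP. For this step the calculation gives a barrier of 8.7 kcal/mol in enthalpy above the separated molecules at ωB97M-V/def2-TZVP//B3LYP-D3(BJ)/def2-SVP in the gas phase.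

What about the price of bending each partner? The electronic distortion energy of partner A at B3LYP-D3(BJ)/def2-SVP in the gas phase, 14.0 kcal/mol, is larger than that of partner B, 4.8 kcal/mol. Set against the attraction between the partners, the balance is this: the 14.0 kcal/mol of electronic energy to distort partner A, the 4.8 kcal/mol of electronic energy to distort partner B and the electronic interaction energy of -15.1 kcal/mol between them add up to the barrier of 3.7 kcal/mol in electronic energy above the separated molecules at B3LYP-D3(BJ)/def2-SVP in the gas phase.

Where does the step end, once the ring is closed? The calculation arrives at a reaction energy that comes to -50.9 kcal/mol in enthalpy between the separate, relaxed molecules of the two sides at ωB97M-V/def2-TZVP//B3LYP-D3(BJ)/def2-SVP in the gas phase.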